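On seeing `CC[C:3](C(=O)OC)=[N+:4]=[N-:1].C[C:5]#[CH:2]>>CC[C@@:3]1(C(=O)OC)[N:4]=[N:1][CH:2]=[C:5]1C`, the forecaster pictured a three-atom diazo unit and a two-atom alkyne that would close a five-membered ring in one motion. The step drawn here, read from left to right, is a 1,3-dipolar cycloaddition of a diazo compound to an alkyne. Partner A is `CC[C:3](=[N+:4]=[N-:1])C(=O)OC`, which bears N1, C3 and N4, and partner B is `[CH:2]#[C:5]C`, which bears C2 and C5.

The drawing fixes the surroundings of each reacting atom. C3 carries an ethyl group and the ester group, C5 carries a methyl group, and C2 carries one hydrogen. N1 is the terminal nitrogen of the diazo unit and N4 is its central nitrogen. Two bonds form, C3-C5 and N1-C2, while C2-C5 drops from a triple to a double bond and C3-N4 drops to a single bond in the five-membered ring of the product. C3 ends up bonded to four atoms other than hydrogen.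

The forecaster reasoned that the ethyl group on C3 and the methyl group on C5 would meet at the carbon-carbon contact. It reasoned that C3-C5 would lag at the longer separation. The forecaster thought that the open end of the alkyne and the small terminal nitrogen would let N1-C2 close more tightly. Neither distance should come near its final length, so the forecaster expected a transition state sitting centrally between the complex and the ring. The forecaster reasoned that the barrier should answer to an alkyne with no activating group and to a pairing at the more substituted carbons. From these considerations it guessed one value for the barrier and one distance for each contact.

The calculation can now be taken point by point, and geometry is the place to begin. In the calculation the reacting atoms form a ring of five atoms at the transition state, and the non-reacting carbonyl group on C3 is s-trans, its oxygen on the side of its bond to C3 away from the double bond C3-N4. This saddle point has a single imaginary frequency of 471i cm-1, and the path has a single stage.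

Take the contact between the two carbons: the optimised structure has a C3-C5 distance of 2.30 Å at the transition state. The forecast of 2.45 Å for C3-C5 proved 0.15 Å too long, which counts as a hit. At the other new bond the same structure has an N1-C2 distance of 2.17 Å. The forecast of 2.20 Å for N1-C2 proved 0.03 Å too long, which counts as a hit. The closed ring then has a C3-C5 distance of 1.51 Å at the product end of the path and an N1-C2 distance of 1.42 Å.

How far have the two new bonds come at the saddle point? Charges are IAO charges and bond orders are Wiberg bond orders in the IAO basis, at B3LYP-D3(BJ)/def2-SVP. The bond order of C3-C5 at the transition state, 0.28, and that of N1-C2, 0.32, are about the same. C3-C5 has covered 29% of the way to its product bond order at the transition state, and N1-C2 has covered 29% of the way to its product bond order. At the transition state, N1-C2 and C3-C5 are about equally far along, with a synchronicity of 0.99 at the transition state. Along the route to the ring, along the path C3-C5 and N1-C2 change together. The two forming bonds have made 29% of their change in bond order on average at the transition state. The blind forecast that the transition state would be central does not hold: the saddle point is early.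

The multiple bonds of the two partners stand at C3-N4 with a bond order of 1.22 at the transition state, C5-C2 with a bond order of 2.51 and N4-N1 with a bond order of 2.28. On the frontier orbitals of the separated partners, the gap from the HOMO of partner B to the LUMO of partner A at B3LYP-D3(BJ)/def2-SVP, 5.5 eV, is smaller than the gap from the HOMO of partner A to the LUMO of partner B at B3LYP-D3(BJ)/def2-SVP, 7.7 eV. As for the charge on each partner, partner A has given up 0.04 e of charge at the transition state, and partner B has taken up 0.04 e of charge at the transition state.

What remains is the energy of the step. Unless the sentence names something else, read every energy as electronic energy at ωB97M-V/def2-TZVP on geometries from B3LYP-D3(BJ)/def2-SVP in the gas phase and every barrier as measured from the complex of the two partners. For the whole step the calculation has a reaction energy that comes to -43.7 kcal/mol between the minima at the two ends of the path, in electronic energy at ωB97M-V/def2-TZVP//B3LYP-D3(BJ)/def2-SVP in the gas phase. The climb to the saddle point comes out as a barrier of 23.8 kcal/mol above the complex of the two partners, in electronic energy at ωB97M-V/def2-TZVP//B3LYP-D3(BJ)/def2-SVP in the gas phase. The blind forecast of 22.0 kcal/mol for the barrier in electronic energy above the complex of the two partners at ωB97M-V/def2-TZVP//B3LYP-D3(BJ)/def2-SVP in the gas phase proved 1.8 kcal/mol too low, which counts as a hit.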